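The two reactions are drawn on one skeleton. In the amino member, `C[CH:6](C)[C:5](=O)/[CH:7]=[CH:1]/N>>C[CH:6](C)[C@@H:1](N)[CH:7]=[C:5]=O`, and in the methyl member, `C/[CH:1]=[CH:7]/[C:5](=O)[CH:6](C)C>>C[CH:1]([CH:7]=[C:5]=O)[CH:6](C)C`, an isopropyl group is attached through C6 to the carbonyl carbon C5, and C5 is joined through C7 to the alkene carbon C1. In the product C6-C1 forms and C6-C5 breaks. The four atoms C6, C5, C7 and C1 make up the ring of the transition state. The group that is changed stands on C1 itself, the atom that receives the new bond: an amino group in `CC(C)C(=O)/C=C/N`, a methyl group in `C/C=C/C(=O)C(C)C`. Everything else is alike as drawn.

From the structures alone, the forecaster reasoned that such a shift of an alkyl group should be polar in character. It pictured the isopropyl fragment with cationic character, and it mistook C1, which is the electrophilic β carbon of the enone, for the nucleophile that makes the new bond. A methyl group on C1 was expected to help this only weakly. The lone pair of the nitrogen should, on the forecaster's mistaken premise, prepare C1 for bond formation (in fact it makes C7 the nucleophilic carbon) and should share the positive charge at the transition state. The forecaster also thought that conjugation of the amino group with the enone would stabilise the reactant, and that this would take back part of the gain. It judged the charge stabilisation at the transition state to be the greater effect, so the amino member was expected to profit by a moderate margin.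

A word on conventions comes before the energies: what follows is electronic energy at B3LYP-D3/TZVP in the gas phase wherever nothing else is named, with each barrier counted from the reactant as the data set optimised it on its own. The energies are the RGD1 data set's own, at B3LYP-D3/TZVP; the set assigned each saddle point to its reaction with a trained classifier and reports no path followed from any of them at a DFT level; bond orders and charges are ours, at B3LYP-D3(BJ)/def2-SVP on the data set's geometries. For the pair the calculation gives a plain result: the barrier in electronic energy at B3LYP-D3/TZVP in the gas phase (above the reactant as the data set optimised it on its own) of the amino member lies 10.9 kcal/mol below that of the methyl member. On which member this concerns: the blind forecast that the amino member would have the lower barrier holds: the barrier in electronic energy at B3LYP-D3/TZVP in the gas phase (above the reactant as the data set optimised it on its own) for the methyl member, 84.3 kcal/mol, is higher than that for the amino member, 73.4 kcal/mol. On the size of the gap: the blind forecast of 5.0 kcal/mol for the gap by which the amino member would lie below the other, both barriers taken in electronic energy at B3LYP-D3/TZVP in the gas phase (above the reactant as the data set optimised it on its own), came out 5.9 kcal/mol too small.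

The substituent stands on C1. The bond to ask about next is C6-C1, and here the calculation finds that C6-C1 at the transition state of the methyl member, 2.31 Å, is longer than that bond at the transition state of the amino member, 2.27 Å. Within the amino member, C6-C5 at the transition state of the amino member, 2.17 Å, is shorter than C6-C1, 2.27 Å. Within the methyl member, C6-C5 at the transition state of the methyl member, 2.20 Å, is shorter than C6-C1, 2.31 Å. For what follows on the change of the bonds, bond orders are Wiberg bond orders in the IAO basis, at B3LYP-D3(BJ)/def2-SVP on the data set's geometries. On the remaining descriptors of the saddle point, the two members are about the same in the C6-C5 distance, the mean share of their change in bond order that the two forming and breaking bonds have made and the synchronicity, all at the transition state. On its position, the transition state is central in both members. There remains the energy of the product side, where the calculation gives that the reaction energy in electronic energy at B3LYP-D3/TZVP in the gas phase (between the molecules of the two sides, each as the data set optimised it on its own) for the methyl member, 8.5 kcal/mol, is lower than that for the amino member, 17.7 kcal/mol.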